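`C=C[C:2]#[N+:8][O-:4].C/[CH:6]=[CH:5]/C=O`

The reacting atoms C2, N8, O4, C5 and C6 form a ring of five atoms at the transition state, and every bond that changes lies within this set. Three of them come from the nitrile oxide `C=C[C:2]#[N+:8][O-:4]`, in which C2 bears a vinyl group and is drawn with a triple bond to N8, while N8 carries a formal positive charge and O4 a formal negative one. The other two come from the alkene of `C/[CH:6]=[CH:5]/C=O`, where C6 bears the methyl group and C5 bears the aldehyde group. The product `C=C[C:2]1=[N:8][O:4][C@@H:5](C=O)[C@@H:6]1C` is a five-membered heterocycle. Two bonds form: C2-C6 is a new bond between two carbon atoms, and O4-C5 is a new bond between oxygen and carbon. Within the nitrile oxide, the triple bond C2-N8 is drawn as a double bond in the product. In the alkene partner, C6-C5 drops to a single bond. The vinyl group, the methyl group and the aldehyde group are drawn unchanged on both sides of the equation.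

The drawn structures leave several things open. How long are the two new bonds at the start of the stretch in which the bonds change, and what has the energy reached there? Where on this stretch does the transition state lie, and how high is it? Do C2-C6 and O4-C5 close at one pace, or does one of them go ahead of the other?

Two conventions are needed to follow the path. On the electronic side, charges are IAO charges and bond orders are Wiberg bond orders in the IAO basis. For the energies, unless something else is named, an energy here is an electronic energy at B3LYP-D3(BJ)/def2-SVP in the gas phase, and a barrier is counted from the complex of the two partners.

The place to begin is the reactant end of the stretch, with attention on the two gaps that have to close, from C2 to C6 and from O4 to C5. In the calculation, at 2% of the stretch of the path in which the bonds change the electronic energy at B3LYP-D3(BJ)/def2-SVP in the gas phase is 8.9 kcal/mol above the complex of the two partners, with C2-C6 at 2.53 Å (bond order 0.07), O4-C5 at 2.65 Å (0.04).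

The next thing to look for is the top of the profile. On its position, the transition state lies at 31% of the stretch of the path in which the bonds change. The optimised saddle point gives a barrier of 15.0 kcal/mol in electronic energy above the complex of the two partners at B3LYP-D3(BJ)/def2-SVP in the gas phase. A single-point energy on the same geometry yields a barrier of 18.4 kcal/mol in electronic energy above the complex of the two partners at ωB97M-V/def2-TZVP//B3LYP-D3(BJ)/def2-SVP in the gas phase.

Beyond the saddle point the same two contacts are worth a second look, this time on the product side, where the carbon-carbon and the oxygen-carbon distances can be set next to each other together with their bond orders. The computed path shows that at 74% of the stretch of the path in which the bonds change the electronic energy at B3LYP-D3(BJ)/def2-SVP in the gas phase is 6.2 kcal/mol below the complex of the two partners, with C2-C6 at 1.60 Å (bond order 0.89), O4-C5 at 1.97 Å (0.59).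

The question of sequence remains, and it is settled by following the bond orders of both new bonds over the whole stretch: along the path C2-C6 changes before O4-C5.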